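In `COC(=O)[N:7]=[N+:9]=[N-:2].CCO[C:4](C)=[CH2:8]>>CCO[C@@:4]1(C)[N:2]=[N:9][N:7](C(=O)OC)[CH2:8]1`, an ester group, methoxycarbonyl, sits directly on N7 at one end of the azide chain, while N2 at the other end carries no substituent and N9 stands between them. This molecule is methyl azidoformate; formally, N9 is positive and N2 negative. The other molecule is an enol ether: its double bond joins C4 to C8, C4 carries an ethoxy group through oxygen and a methyl group, and C8 is a methylene end with two hydrogens. Two bonds form between the molecules. N7-C8 forms, joining the nitrogen that bears the ester group to the methylene end; N2-C4 forms, joining the unsubstituted azide terminus to the carbon that bears the ethoxy and methyl groups. Within the alkene, C8-C4 drops to a single bond, and within the azide chain, N7-N9 drops to a single bond. The product holds a new ring of five atoms. In it, C4 has nitrogen, oxygen and two carbons as neighbours, C8 has a nitrogen and a carbon, and N7 has three single bonds, to C8, N9 and the ester carbon.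

The numbers of 35 reactions of our own computing, each, as drawn, a 1,3-dipolar cycloaddition of an azide to an alkene, stand together on a card (a summary in numbers, counted over reactions of one class) of this reaction's class; without exception they pair an azide with 1,1-dicyanoethene or a 1,1-disubstituted alkene; where a reaction has more than one path, the card counts the one that bonds the substituted carbon of the alkene to the terminal nitrogen of the azide. The level is ωB97M-V/def2-TZVP//B3LYP-D3(BJ)/def2-SVP in the gas phase, the energies are electronic, and a barrier counts from the separated molecules. With 17.1 kcal/mol as their median, eight of ten of the card's barriers fall between 15.1 kcal/mol and 22.0 kcal/mol. Estimating each member by the median of all the others gives a mean absolute error of 2.6 kcal/mol, and 51% of the members come out within two kcal/mol. The estimate for this reaction is 16.9 kcal/mol: the median of the members beside it. Calculated, this reaction's barrier is 26.7 kcal/mol. That lies over the upper end of the span of the card's middle eight tenths. At 9.8 kcal/mol too low, the estimate's miss is larger than the card's mean error of 2.6 kcal/mol. At the saddle point, for N7-C8 eight of ten of the card's reactions have 1.92 Å to 2.16 Å, the card estimates 2.04 Å, and the calculation gives 2.12 Å; for N2-C4 eight of ten of the card's reactions have 2.17 Å to 2.38 Å, the card estimates 2.27 Å, and the calculation gives 2.17 Å. Of the two forming bonds, estimate and calculation have the same one as the longer: N2-C4.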